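`C[Se@:4](=[O:9])[CH2:3]/[CH:7]=[CH:8]/C=O`

How does O9 end up on C8 when this selenoxide rearranges?

Start with the bonds that have to be made and broken: in `C[Se@:4](=[O:9])[CH2:3]/[CH:7]=[CH:8]/C=O>>C[Se:4][O:9][C@H:8](C=O)[CH:7]=[CH2:3]`, C8-O9 forms and C3-Se4 breaks. Read the left side atom by atom. Se4 carries a methyl group, the doubly bonded O9 and the methylene carbon C3. C3 is joined to C7, C7 is joined by a double bond to C8, and C8 carries the aldehyde group. Now read the right side. O9 is bonded to both Se4 and C8, and Se4 keeps its methyl group. C8 carries O9, the aldehyde group and a hydrogen, and C3 is a methylene end, joined to C7 by a double bond.

The drawing changes other bonds as well. C7-C3 rises to a double bond, C8-C7 drops to a single bond, and Se4-O9 drops to a single bond.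

The step drawn here, read from left to right, is a [2,3]-sigmatropic rearrangement of an allylic sulfoxide or selenoxide (the Mislow-Evans type).

C3, C7 and C8 form a three-carbon chain, with C3 at one end and C8 at the other. On the left Se4 is bonded to C3; on the right O9 is bonded to C8. At the transition state the reacting atoms form a ring of five atoms: Se4, C3, C7, C8 and O9.

Some things remain open, and the path can settle them. Two conventions come in here. From here on, unless the sentence names something else, read every energy as electronic energy at B3LYP-D3(BJ)/def2-SVP in the gas phase and every barrier as measured from the minimum at the reactant end of the path. Also, by bond order is meant the Wiberg bond order in the IAO basis. Along the path the bonds change in one stage.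

Keep your eye on C8-O9 and C3-Se4 as you walk along the path. At 25% of the stretch of the path in which the bonds change, the electronic energy at B3LYP-D3(BJ)/def2-SVP in the gas phase is 5.1 kcal/mol above the minimum at the reactant end of the path, with C8-O9 at 2.47 Å (bond order 0.11), C3-Se4 at 2.25 Å (0.62).

Where does the transition state lie? The transition state is reached at 57% of the stretch of the path in which the bonds change.

And what do C8-O9 and C3-Se4 look like at that place? At 57% of the stretch of the path in which the bonds change, the electronic energy at B3LYP-D3(BJ)/def2-SVP in the gas phase is 8.7 kcal/mol above the minimum at the reactant end of the path, with C8-O9 at 2.08 Å (bond order 0.34), C3-Se4 at 2.64 Å (0.32).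

How far have the bonds moved there, counted in bond order? At the transition state the two forming and breaking bonds stand, on average, at 46% of their change in bond order; under 40% counts as early and over 60% as late, so it is central; the per cent of the stretch measures something else, the place on the way.

How high does the energy stand at the top? The climb comes out as a barrier of 8.7 kcal/mol at B3LYP-D3(BJ)/def2-SVP in the gas phase, in electronic energy, above the minimum at the reactant end of the path. Beside it stands a barrier of 17.6 kcal/mol at ωB97M-V/def2-TZVP//B3LYP-D3(BJ)/def2-SVP in the gas phase, in electronic energy, above the minimum at the reactant end of the path.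

Now read C8-O9 and C3-Se4 once more, with C3 and C8 in mind as the two ends of the chain. At 100% of the stretch of the path in which the bonds change, the electronic energy at B3LYP-D3(BJ)/def2-SVP in the gas phase is 4.5 kcal/mol below the minimum at the reactant end of the path, with C8-O9 at 1.47 Å (bond order 0.90), C3-Se4 at 3.05 Å (0.04).

At 100% of that stretch the path is not yet at its end: the energy there lies 7.3 kcal/mol above the minimum at the product end of the path. The calculation gives a reaction energy of -11.8 kcal/mol at B3LYP-D3(BJ)/def2-SVP in the gas phase, in electronic energy, between the minima at the two ends of the path.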